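`C[N-:8][N+:2]#[C:1]C(F)(F)F.CO[C@H](C)[CH:4]=[O:7]`

Which bonds have to be made and broken here, among C1, N2, C4, O7 and N8? You can read them off the reaction as drawn: `C[N-:8][N+:2]#[C:1]C(F)(F)F.CO[C@H](C)[CH:4]=[O:7]>>CO[C@H](C)[C@H:4]1[N:8](C)[N:2]=[C:1](C(F)(F)F)[O:7]1`. As drawn, from left to right, this step is a 1,3-dipolar cycloaddition of a nitrile imine to a carbonyl group. On the left stands the nitrile imine, `C[N-:8][N+:2]#[C:1]C(F)(F)F`. N8 bears a methyl group and a formal negative charge; N2 bears a formal positive charge and is triply bonded to C1, and C1 carries the trifluoromethyl group. Its partner, `CO[C@H](C)[CH:4]=[O:7]`, is an aldehyde: C4 holds one hydrogen and a double bond to O7, and its remaining bond goes to a stereocentre bearing a methyl group, a methoxy group and a hydrogen. On the right you find a single molecule, `CO[C@H](C)[C@@H:4]1[O:7][C:1](C(F)(F)F)=[N:2][N:8]1C`. What is new on this side? Two bonds: C1-O7 forms and N8-C4 forms. What is gone? O7-C4 drops to a single bond, and C1-N2 drops to a double bond. What do you get? A five-membered ring that runs C4, N8, N2, C1, O7 and back to C4. Both formal charges are gone from the nitrogens. C4 is a new stereocentre as drawn, and it carries its hydrogen and the side chain with the methoxy group. Both levels are run on one set of geometries, from B3LYP-D3(BJ)/def2-SVP; electronic energies in the gas phase are used throughout; a reaction energy is the difference between the separate, relaxed molecules of the two sides. This step's reaction energy reads -57.0 kcal/mol at B3LYP-D3(BJ)/def2-SVP and -61.4 kcal/mol at ωB97M-V/def2-TZVP, a shift of -4.4 kcal/mol. Within the class, over 67 counted steps, shifts run from -7.6 kcal/mol to -4.9 kcal/mol in eight cases of ten, with a median of -5.9 kcal/mol; this step is among those counted and lies over that span. For a further step in this class, the class's rule gives that step's reaction energy at ωB97M-V/def2-TZVP as the one at B3LYP-D3(BJ)/def2-SVP less 5.9 kcal/mol, with a margin of 1.7 kcal/mol (how far that span reaches from its median); the margin tells how well the one level can stand in for the other in this class, not how accurate either is. Applied to this step, the rule turns -57.0 kcal/mol into -62.9 kcal/mol (less 5.9 kcal/mol), against -61.4 kcal/mol at ωB97M-V/def2-TZVP; the two values lie 1.5 kcal/mol apart, inside the margin; since the margin is the span's longer side, a step beyond the end nearer the median can still lie inside it.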